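A: Start with the ring of `C[C:5]1=[CH:1][CH:9]=[C:4](C)[CH2:2][S:3](=O)(=O)[CH2:7]1`. It has seven members, and S3 carries two oxygens. S3 is flanked by two methylene carbons, C2 and C7. C2 is bonded to C4 and C7 to C5, and each of those two ring carbons bears a methyl group.

B: So each carbon on sulfur has a methyl-bearing neighbour. What is drawn for the two bonds to sulfur?

A: The whole step is `C[C:5]1=[CH:1][CH:9]=[C:4](C)[CH2:2][S:3](=O)(=O)[CH2:7]1>>C[C:5](/[CH:1]=[CH:9]\[C:4](C)=[CH2:2])=[CH2:7].O=[S:3]=O`. Two bonds break, C2-S3 and C7-S3, and the sulfur leaves with both its oxygens.

B: And the carbon frame?

A: C2-C4, C9-C1 and C5-C7 each rise to a double bond. C4-C9 and C1-C5 each drop to a single bond.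

A: The step drawn here, read from left to right, is a cheletropic loss of sulfur dioxide from a 2,7-dihydrothiepine 1,1-dioxide to a hexa-1,3,5-triene whose middle double bond is cis along the chain.

B: At which level was the geometry found?

A: The saddle point and the minima on both sides were optimised at B3LYP-D3(BJ)/def2-SVP. Every other level here is a single point on those geometries.

B: Then two questions stay open. How high is the saddle point at each level? And how far does each number stand from the one at the level of the geometry?

A: Barriers are counted from the reactant at its lowest located minimum; unless something else is named they are given in electronic energy, in the gas phase, at B3LYP-D3(BJ)/def2-SVP. The step has a 22.0 kcal/mol barrier above the reactant at its lowest located minimum, in electronic energy at B3LYP-D3(BJ)/def2-SVP in the gas phase.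

B: And the single points?

A: The first single point gives a 22.7 kcal/mol barrier above the reactant at its lowest located minimum, in electronic energy at B3LYP/6-31G(d)//B3LYP-D3(BJ)/def2-SVP in the gas phase. The next one yields a 33.9 kcal/mol barrier above the reactant at its lowest located minimum, in electronic energy at M06-2X/6-31G(d)//B3LYP-D3(BJ)/def2-SVP in the gas phase. The remaining one comes out with a 32.2 kcal/mol barrier above the reactant at its lowest located minimum, in electronic energy at ωB97X-D/def2-SVP//B3LYP-D3(BJ)/def2-SVP in the gas phase.

B: Now the two sides of the reaction: the ring on the left, the triene and sulfur dioxide apart on the right. What separates them?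

A: The step comes with a 21.7 kcal/mol reaction energy between the separate, relaxed molecules of the two sides, in electronic energy at B3LYP-D3(BJ)/def2-SVP in the gas phase. The first single point gives a 15.3 kcal/mol reaction energy between the separate, relaxed molecules of the two sides, in electronic energy at B3LYP/6-31G(d)//B3LYP-D3(BJ)/def2-SVP in the gas phase. The next one yields a 27.9 kcal/mol reaction energy between the separate, relaxed molecules of the two sides, in electronic energy at M06-2X/6-31G(d)//B3LYP-D3(BJ)/def2-SVP in the gas phase. The remaining one comes out with a 24.5 kcal/mol reaction energy between the separate, relaxed molecules of the two sides, in electronic energy at ωB97X-D/def2-SVP//B3LYP-D3(BJ)/def2-SVP in the gas phase.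

B: Back to the saddle point, in the same order of levels. What is the shift at the first single point?

A: Set against B3LYP-D3(BJ)/def2-SVP, B3LYP/6-31G(d)//B3LYP-D3(BJ)/def2-SVP moves the barrier, counted from the reactant at its lowest located minimum, by 0.7 kcal/mol, which counts as about the same, both in electronic energy in the gas phase.

B: And at the next?

A: Set against B3LYP-D3(BJ)/def2-SVP, M06-2X/6-31G(d)//B3LYP-D3(BJ)/def2-SVP raises the barrier, counted from the reactant at its lowest located minimum, by 11.9 kcal/mol, both in electronic energy in the gas phase.

B: And at the remaining one?

A: Set against B3LYP-D3(BJ)/def2-SVP, ωB97X-D/def2-SVP//B3LYP-D3(BJ)/def2-SVP raises the barrier, counted from the reactant at its lowest located minimum, by 10.2 kcal/mol, both in electronic energy in the gas phase.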